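Student: When somebody quotes the barrier of this cycloaddition, which number is meant?

Let us begin with the two molecules as they are drawn. The first is `Cl[C:9]#[N+:7][O-:5]`. Its reacting carbon C9 carries a chlorine atom and is triply bonded to N7, which bears the formal positive charge. O5, with the formal negative charge, sits at the other end of this chain of three atoms. The second is `CC(=O)O[CH:8]=[C:2](C)C`. Here C8 carries a hydrogen atom and the oxygen of the acetate group, while C2 carries two methyl groups.

The product is `CC(=O)O[C@H:8]1[O:5][N:7]=[C:9](Cl)[C:2]1(C)C`. Two new bonds appear in it: C9-C2 forms, and O5-C8 forms. The bond C9-N7 drops to a double bond and C2-C8 drops to a single bond. In the product C2 has become a quaternary carbon next to the chlorine-bearing C9, and C8 is bonded to two oxygen atoms. At the saddle point the reacting atoms form a ring of five atoms.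

There is one saddle point, then. How high does it stand, and above what? Any answer needs a convention, and mine is this: barriers are counted from the separated molecules; unless something else is named they are given in electronic energy, in the gas phase, at ωB97M-V/def2-TZVP//B3LYP-D3(BJ)/def2-SVP. On those terms the calculation gives a 10.9 kcal/mol barrier in electronic energy above the separated molecules at ωB97M-V/def2-TZVP//B3LYP-D3(BJ)/def2-SVP in the gas phase.

Now the starting point of the count. Is there a second place from which the climb can be reckoned, and what does it look like from there? The same saddle point also has a 16.3 kcal/mol barrier in electronic energy above the complex of the two partners at ωB97M-V/def2-TZVP//B3LYP-D3(BJ)/def2-SVP in the gas phase. How far apart do the two zeros lie at the level of the geometries itself? There, counted from the complex of the two partners the barrier in electronic energy at B3LYP-D3(BJ)/def2-SVP in the gas phase is 7.7 kcal/mol higher than counted from the separated molecules. The depth of the complex is no sharp number here: in a double-zeta basis close partners borrow each other's basis functions, and that lowers both the complex and the transition state by a few kcal/mol against the separated molecules.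

Next comes the level of theory. The structures stay as they are, and only the energy on them is evaluated anew. What does each level make of the same climb? Side by side, on the geometries optimised at B3LYP-D3(BJ)/def2-SVP, the saddle point's and those of the minima on both sides, the barrier in electronic energy above the separated molecules in the gas phase comes to 5.1 kcal/mol at B3LYP-D3(BJ)/def2-SVP, 3.6 kcal/mol at B3LYP-D3(BJ)/6-31G(d), 6.3 kcal/mol at PBE0-D3(BJ)/def2-SVP, 9.0 kcal/mol at PBE0-D3(BJ)/def2-TZVP and 10.9 kcal/mol at ωB97M-V/def2-TZVP. Each of these can also be read as a shift against the geometry's own level. With the other double-zeta basis, set against B3LYP-D3(BJ)/def2-SVP, B3LYP-D3(BJ)/6-31G(d)//B3LYP-D3(BJ)/def2-SVP lowers the barrier, counted from the separated molecules, by 1.5 kcal/mol, both in electronic energy in the gas phase. With the other functional in the same basis, set against B3LYP-D3(BJ)/def2-SVP, PBE0-D3(BJ)/def2-SVP//B3LYP-D3(BJ)/def2-SVP raises the barrier, counted from the separated molecules, by 1.2 kcal/mol, both in electronic energy in the gas phase. And with that functional in the triple-zeta basis, set against B3LYP-D3(BJ)/def2-SVP, PBE0-D3(BJ)/def2-TZVP//B3LYP-D3(BJ)/def2-SVP raises the barrier, counted from the separated molecules, by 3.9 kcal/mol, both in electronic energy in the gas phase.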